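The alkyne `CCCC(C)(C)[C:2]#[CH:6]` ends in a hydrogen on C6, while its other triple-bonded carbon, C2, is attached to a quaternary carbon that carries two methyl groups and a propyl chain. The partner `C[S:5][OH:4]` has a methyl group on S5, and S5 is attached to O4, which bears H4. The step as drawn is `CCCC(C)(C)[C:2]#[CH:6].C[S:5][OH:4]>>CCCC(C)(C)/[CH:2]=[CH:6]/[S@:5](C)=[O:4]`. As drawn, from left to right, this step is a syn addition of a sulfenic acid to an alkyne over five centres, giving the vinyl sulfoxide.

Reading across the arrow, C2-H4 and C6-S5 are the two new bonds, and O4-H4 breaks. The reacting atoms are C2, C6, S5, O4 and H4. The link between the two alkyne carbons is triple on the left and double on the right, and O4 stays on S5, now drawn with a double bond. The sulfur therefore ends up on the terminal carbon, and the hydrogen ends up on the carbon next to the quaternary centre.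

The saddle point and the minima on both sides were optimised at B3LYP-D3(BJ)/def2-SVP, and every other level here is a single point on those geometries. How high is the barrier at each level? What does going to each other level do to it? What reaction energy does each level assign?

Barriers are counted from the separated molecules; unless something else is named they are given in electronic energy, in the gas phase, at B3LYP-D3(BJ)/def2-SVP. The shifts come before the barriers themselves. For the first of five other levels, going from B3LYP-D3(BJ)/def2-SVP to M06-2X/def2-TZVP//B3LYP-D3(BJ)/def2-SVP, in electronic energy in the gas phase, raises the barrier, counted from the separated molecules, by 7.1 kcal/mol. The next two levels share a functional and differ in basis set. With the first of them, going from B3LYP-D3(BJ)/def2-SVP to PBE0-D3(BJ)/def2-SVP//B3LYP-D3(BJ)/def2-SVP, in electronic energy in the gas phase, lowers the barrier, counted from the separated molecules, by 2.6 kcal/mol. With its partner, going from B3LYP-D3(BJ)/def2-SVP to PBE0-D3(BJ)/def2-TZVP//B3LYP-D3(BJ)/def2-SVP, in electronic energy in the gas phase, lowers the barrier, counted from the separated molecules, by 1.3 kcal/mol. Two levels remain, each with a functional of its own. For the first, going from B3LYP-D3(BJ)/def2-SVP to ωB97M-V/def2-TZVP//B3LYP-D3(BJ)/def2-SVP, in electronic energy in the gas phase, raises the barrier, counted from the separated molecules, by 6.2 kcal/mol. For the second, going from B3LYP-D3(BJ)/def2-SVP to ωB97X-D/def2-TZVP//B3LYP-D3(BJ)/def2-SVP, in electronic energy in the gas phase, raises the barrier, counted from the separated molecules, by 5.9 kcal/mol.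

Now the barriers, in the same sequence. The starting value in the calculation is a 9.1 kcal/mol barrier in electronic energy above the separated molecules at B3LYP-D3(BJ)/def2-SVP in the gas phase. Next comes a 16.2 kcal/mol barrier in electronic energy above the separated molecules at M06-2X/def2-TZVP//B3LYP-D3(BJ)/def2-SVP in the gas phase. The pair with the shared functional gives a 6.5 kcal/mol barrier in electronic energy above the separated molecules at PBE0-D3(BJ)/def2-SVP//B3LYP-D3(BJ)/def2-SVP in the gas phase and a 7.8 kcal/mol barrier in electronic energy above the separated molecules at PBE0-D3(BJ)/def2-TZVP//B3LYP-D3(BJ)/def2-SVP in the gas phase. The remaining two entries are a 15.3 kcal/mol barrier in electronic energy above the separated molecules at ωB97M-V/def2-TZVP//B3LYP-D3(BJ)/def2-SVP in the gas phase and a 15.0 kcal/mol barrier in electronic energy above the separated molecules at ωB97X-D/def2-TZVP//B3LYP-D3(BJ)/def2-SVP in the gas phase.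

The product side remains, with `CCCC(C)(C)/C=C/[S@](C)=O` set against the two reactants. The calculation assigns the step a reaction energy in electronic energy between the separate, relaxed molecules of the two sides at B3LYP-D3(BJ)/def2-SVP in the gas phase that comes to -26.0 kcal/mol. Next comes a reaction energy in electronic energy between the separate, relaxed molecules of the two sides at M06-2X/def2-TZVP//B3LYP-D3(BJ)/def2-SVP in the gas phase that comes to -27.9 kcal/mol. The pair with the shared functional gives a reaction energy in electronic energy between the separate, relaxed molecules of the two sides at PBE0-D3(BJ)/def2-SVP//B3LYP-D3(BJ)/def2-SVP in the gas phase that comes to -30.6 kcal/mol and a reaction energy in electronic energy between the separate, relaxed molecules of the two sides at PBE0-D3(BJ)/def2-TZVP//B3LYP-D3(BJ)/def2-SVP in the gas phase that comes to -37.6 kcal/mol. The series closes with a reaction energy in electronic energy between the separate, relaxed molecules of the two sides at ωB97M-V/def2-TZVP//B3LYP-D3(BJ)/def2-SVP in the gas phase that comes to -30.9 kcal/mol and a reaction energy in electronic energy between the separate, relaxed molecules of the two sides at ωB97X-D/def2-TZVP//B3LYP-D3(BJ)/def2-SVP in the gas phase that comes to -32.8 kcal/mol.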